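Ring first: at the saddle point of `[CH2:9]=[N+:7]=[N-:5].C1C[CH:1]=[C:2](C2OCCO2)C1>>C1C[C@@H:1]2[CH2:9][N:7]=[N:5][C@:2]2(C2OCCO2)C1`, the reacting atoms form a ring of five, C9, N7, N5, C2 and C1.

As drawn, from left to right, this step is a 1,3-dipolar cycloaddition of a diazo compound to an alkene.

Reading the drawing: C9 is the methylene carbon of the diazo partner, N7 is the middle nitrogen with the formal plus charge, and N5 is the end nitrogen with the formal minus charge. C1 and C2 are the two alkene carbons of the carbon ring. C1 carries a hydrogen, and C2 carries the side ring with its two oxygens. Two bonds form: C9-C1 and N5-C2. C9-N7 drops to a single bond, and C1-C2 drops to a single bond. The drawn product carries no formal charges, and its new ring shares C1 and C2 with the old carbon ring.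

The saddle point and the minima on both sides were optimised at B3LYP-D3(BJ)/def2-SVP in the gas phase. Every other level in these notes is a single point on those geometries. Open questions: how high is the barrier at the geometry's own level, what do the other levels give for this same saddle point, and how far does each value lie from the first?

For these notes, energies are given in electronic energy at B3LYP-D3(BJ)/def2-SVP in the gas phase and a barrier is counted from the separated molecules, unless something else is named. The step starts with a 10.8 kcal/mol barrier in electronic energy above the separated molecules at B3LYP-D3(BJ)/def2-SVP in the gas phase. The first single point gives an 18.2 kcal/mol barrier in electronic energy above the separated molecules at B3LYP/def2-SVP//B3LYP-D3(BJ)/def2-SVP in the gas phase. A change of basis set brings a 10.0 kcal/mol barrier in electronic energy above the separated molecules at B3LYP-D3(BJ)/6-31G(d)//B3LYP-D3(BJ)/def2-SVP in the gas phase. Staying with that basis set, the next single point yields a 12.6 kcal/mol barrier in electronic energy above the separated molecules at M06-2X/6-31G(d)//B3LYP-D3(BJ)/def2-SVP in the gas phase. The final one comes to a 16.3 kcal/mol barrier in electronic energy above the separated molecules at M06-2X/def2-TZVP//B3LYP-D3(BJ)/def2-SVP in the gas phase.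

Now the two ends of the path, product against reactants. The optimised minima have a -38.6 kcal/mol reaction energy in electronic energy between the separate, relaxed molecules of the two sides at B3LYP-D3(BJ)/def2-SVP in the gas phase. The first single point gives a -31.2 kcal/mol reaction energy in electronic energy between the separate, relaxed molecules of the two sides at B3LYP/def2-SVP//B3LYP-D3(BJ)/def2-SVP in the gas phase. Next comes a -41.5 kcal/mol reaction energy in electronic energy between the separate, relaxed molecules of the two sides at B3LYP-D3(BJ)/6-31G(d)//B3LYP-D3(BJ)/def2-SVP in the gas phase. After that I note a -47.3 kcal/mol reaction energy in electronic energy between the separate, relaxed molecules of the two sides at M06-2X/6-31G(d)//B3LYP-D3(BJ)/def2-SVP in the gas phase. The final entry is a -39.7 kcal/mol reaction energy in electronic energy between the separate, relaxed molecules of the two sides at M06-2X/def2-TZVP//B3LYP-D3(BJ)/def2-SVP in the gas phase.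

Back to the saddle point, with the levels in the same order, each set against the geometry's own. To begin, in electronic energy in the gas phase, the change from B3LYP-D3(BJ)/def2-SVP to B3LYP/def2-SVP//B3LYP-D3(BJ)/def2-SVP raises the barrier, counted from the separated molecules, by 7.4 kcal/mol. For the change of basis set, in electronic energy in the gas phase, the change from B3LYP-D3(BJ)/def2-SVP to B3LYP-D3(BJ)/6-31G(d)//B3LYP-D3(BJ)/def2-SVP moves the barrier, counted from the separated molecules, by 0.8 kcal/mol: the two values count as about the same. Next, in electronic energy in the gas phase, the change from B3LYP-D3(BJ)/def2-SVP to M06-2X/6-31G(d)//B3LYP-D3(BJ)/def2-SVP raises the barrier, counted from the separated molecules, by 1.8 kcal/mol. Finally, in electronic energy in the gas phase, the change from B3LYP-D3(BJ)/def2-SVP to M06-2X/def2-TZVP//B3LYP-D3(BJ)/def2-SVP raises the barrier, counted from the separated molecules, by 5.5 kcal/mol.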